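What could the forecaster see, and what was hidden? Visible were the drawn structures: the reactant `C/[C:5]([NH2:6])=[N:8]/[CH2:3][C:4](=O)O`, the two products `C=[N+]=[C-]C` and `NC(=O)O`, and the list of bonds that change. Hidden was every number of the calculation.

The drawing itself says this much. N6 is the amino nitrogen on C5, and C4 is the carboxyl carbon on the methylene carbon C3. C4-N6 forms, C5-N6 breaks and C3-C4 breaks. The reacting atoms C3, N8, C5, N6 and C4 make a ring of five atoms at the transition state. One fragment leaves with a formal positive charge on N8 and a formal negative charge on C5.

What did the forecaster make of this? The forecaster reasoned that the dipolar fragment is a reactive species and that the products should lie high above the reactant. From that it expected a transition state that looks like the products. The forecaster pictured C3-C4 as largely broken at that point, and it expected C5-N6 to be stretched as well, though to a lesser length. The forecaster thought that the electrophilic carboxyl carbon and the methyl group on C5 would help somewhat, but it held that neither could offset the cost of cutting two strong bonds in the same step. It therefore expected a very high barrier.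

What has to be known first is the geometry at the saddle point. The calculation gives lengths of 1.52 Å for C4-N6 and 2.50 Å for C5-N6 and 1.65 Å for C3-C4 at the transition state. Where did the two breaking bonds begin? The calculation puts C5-N6 measuring 1.37 Å at the reactant end of the path and C3-C4 measuring 1.54 Å.

Lengths are one measure; how the bonding itself stands is another. For that a convention is needed: charges are IAO charges and bond orders are Wiberg bond orders in the IAO basis, at B3LYP-D3(BJ)/def2-SVP. By this measure, C5-N6 stands at 90% of its change in bond order at the transition state, while C3-C4 stands at 20% of its change in bond order. For the new bond, C4-N6 stands at 76% of its change in bond order. As for the sequence, along the path C3-C4 lags behind C5-N6, and the path runs in one stage.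

Which motion carries the molecule over the top? The calculation finds a single imaginary frequency of 241i cm-1, and of the stretching of the three forming and breaking bonds in the imaginary mode, C5-N6 makes up 96%.

Does charge pile up on the atoms involved? On the migrating nitrogen the calculation gives a charge of -0.48 e on N6 at the reactant end of the path and a charge of -0.61 e on N6 at the transition state.

How high is the pass, and how high is the far side? One convention beforehand: unless something else is named, an energy here is an electronic energy at ωB97M-V/def2-TZVP on geometries from B3LYP-D3(BJ)/def2-SVP in the gas phase, and a barrier is counted from the minimum at the reactant end of the path. The calculation gives a barrier of 87.0 kcal/mol in electronic energy above the minimum at the reactant end of the path at ωB97M-V/def2-TZVP//B3LYP-D3(BJ)/def2-SVP in the gas phase. Does the choice of functional matter to this figure? According to the calculation, the same saddle point gives a barrier in electronic energy above the minimum at the reactant end of the path in the gas phase of 87.7 kcal/mol at B3LYP-D3(BJ)/def2-SVP, 85.3 kcal/mol at M06-2X/def2-TZVP and 87.0 kcal/mol at ωB97M-V/def2-TZVP. For the far side the calculation gives a reaction energy of 54.6 kcal/mol in electronic energy between the minima at the two ends of the path at ωB97M-V/def2-TZVP//B3LYP-D3(BJ)/def2-SVP in the gas phase.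

Now the guesses, one at a time. On the look of the saddle point: the blind forecast that the transition state would be late holds: this is a late transition state. On the bond from the amidine carbon to the amino nitrogen: the blind forecast of 1.95 Å for C5-N6 at the transition state came out 0.55 Å too short. On the bond from the methylene carbon to the carboxyl carbon: the forecast of 2.15 Å for C3-C4 came out 0.50 Å too long. On the height of the pass: the blind forecast of 58.0 kcal/mol for the barrier in electronic energy above the minimum at the reactant end of the path at ωB97M-V/def2-TZVP//B3LYP-D3(BJ)/def2-SVP in the gas phase came out 29.0 kcal/mol too low.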